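Which bonds change in this step, between which atoms, and what barrier does the step have in two kinds of calculation? The groups at the reacting atoms can be read off the structures as drawn in `[CH:1]#[N+:9][NH-:4].CC(=O)N[C:5](C)=[CH2:2]>>CC(=O)N[C@:5]1(C)[CH:1]=[N:9][NH:4][CH2:2]1`. As drawn, from left to right, this step is a 1,3-dipolar cycloaddition of a nitrile imine to an alkene.

One molecule, `[CH:1]#[N+:9][NH-:4]`, is a chain of three heavy atoms. C1 carries one hydrogen and is triply bonded to N9, which bears the formal positive charge. N9 is singly bonded to N4, which carries one hydrogen and the formal negative charge. Both ends of this chain bear hydrogen alone, with no carbon group on either.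

The other molecule, `[CH2:2]=[C:5](C)NC(C)=O`, has its double bond between C5 and C2. C2 is a terminal methylene end with two hydrogens. C5 is the substituted end and bears no hydrogen: it carries a methyl group and the nitrogen of an acetamide group, and that nitrogen in turn holds one hydrogen and the acetyl carbonyl.

Two bonds form. C1, the carbon end of the chain, bonds to the substituted C5 in the new bond C1-C5; N4, the nitrogen end, bonds to the methylene end C2 in the new bond N4-C2. C5-C2 drops to a single bond, and C1-N9 drops from a triple to a double bond. As drawn, N9 and N4 are neutral in the product.

The product, `CC(=O)N[C@:5]1(C)[CH:1]=[N:9][NH:4][CH2:2]1`, holds a new five-membered ring of C1, N9, N4, C2 and C5. In it C5 is a quaternary stereocentre with the methyl group and the acetamide nitrogen, C1 still bears its hydrogen, N4 still bears its hydrogen, and C2 is a ring methylene.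

Counted from the separated molecules: electronic energies, gas phase, geometries from B3LYP-D3(BJ)/def2-SVP throughout. 11.5 kcal/mol at M06-2X/def2-TZVP, 10.2 kcal/mol at ωB97M-V/def2-TZVP: this step's barrier moves by -1.3 kcal/mol between the two. The 173 steps of its class computed alike show -1.2 kcal/mol in the median for that change, eight of ten between -1.7 kcal/mol and -0.7 kcal/mol: this step lies inside that span. In eight of ten or more of these steps the class's median, added to the barrier at M06-2X/def2-TZVP, gave the barrier at ωB97M-V/def2-TZVP to within 0.5 kcal/mol: on a next step of the class computed alike allow for that much. For this step the sum is 10.3 kcal/mol and the barrier at ωB97M-V/def2-TZVP 10.2 kcal/mol: 0.1 kcal/mol apart, within the allowance; taken as it is, the barrier at M06-2X/def2-TZVP misses that at ωB97M-V/def2-TZVP by 1.3 kcal/mol; this step is one of the 173 steps counted.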